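`C[C:1]1=[CH:7]C[CH:8]=[CH:5]1.N#C[C:2]#[CH:3]>>C[C:1]1=[CH:5][C@@H:8]2C[C@H:7]1[C:2](C#N)=[CH:3]2`

`Cl[C:1]1=[CH:7]C[CH:8]=[CH:5]1.N#C[C:2]#[CH:3]>>N#C[C:2]1=[CH:3][C@H:8]2C[C@@H:7]1[C:1](Cl)=[CH:5]2`

One class holds both reactions shown: taken from left to right as drawn, either one is a Diels-Alder reaction with an alkyne as the dienophile.

One swap separates the two: the methyl member has a methyl group on C1, and the chloro member has a chlorine atom there. Left-hand side, both members: a five-membered ring of C1, C7, a methylene carbon, C8 and C5, with double bonds at C7-C1 and C5-C8, plus the alkyne, which has its triple bond at C2-C3, a cyano group on C2 and a hydrogen on C3. Right-hand side, both members: one bicyclic molecule, a six-membered ring of C7, C1, C5, C8, C3 and C2, with the methylene carbon bridging C7 and C8.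

New on the right: C7-C2 forms and C8-C3 forms. C1-C5 rises to a double bond. C7-C1 drops to a single bond, C5-C8 drops to a single bond, and C2-C3 drops to a double bond. No pair of atoms loses its connection entirely.

Now the changed group, on either side: it sits directly on C1, an atom whose bonds change, though C1 takes no new bond. C1 is next to C7, which takes the new bond to C2. C8, the other atom with a new bond, lies two bonds from C1, through C5.

In the solvent model no structure is relaxed again: reactants and products stand as optimised in the gas phase; neither the kind of energy nor the level changes: each number is an electronic reaction energy at B3LYP-D3(BJ)/def2-SVP; reaction energies are ranked with their signs, the more negative being the lower, and not ranked at 1.0 kcal/mol or less apart; one definition serves both members: right-hand side less left-hand side, taken between the separate, relaxed molecules of the two sides. Taken in the gas phase, the reaction energy is -40.0 kcal/mol in the methyl member's case and -38.4 kcal/mol in the chloro member's; the methyl member's reaction energy is the lower of the two, by 1.6 kcal/mol. In a conductor-like polarizable continuum model of toluene, -39.8 kcal/mol is computed as the reaction energy of the methyl member, -38.1 kcal/mol as that of the chloro member; the two differ by 1.7 kcal/mol, with the methyl member the lower. The difference, the chloro member's reaction energy less the methyl member's, is itself a reaction energy: that of a formal exchange, the chloro member's reaction run forwards and the methyl member's run backwards. On going from the gas phase to the conductor-like model of toluene the reaction energy of the methyl member shifts by +0.2 kcal/mol, the one of the chloro member by +0.3 kcal/mol: the difference goes from +1.6 kcal/mol to +1.7 kcal/mol, a change of 0.1 kcal/mol. In this class, where 67 pairs of 89 reactions are counted, one reaction energy shifts by 0.6 kcal/mol and a pair's difference by 0.2 kcal/mol (median sizes); in eight pairs out of ten the difference changes by 0.5 kcal/mol at most; of 53 pairs with a lower member in the gas phase, that member is still the lower in the conductor-like model of toluene in 48, the other one in none, and the call is too close in 5; this pair was itself counted. Given a further pair from this class, no correction is applied: the difference in the gas phase is taken over in the conductor-like model of toluene, and eight times out of ten that misses by 0.5 kcal/mol or less; in 48 of the 53 ranked pairs the lower member stays the same; single reaction energies are shifted at least twice as much, 0.6 kcal/mol against 0.2 kcal/mol in the median; the accuracy of the continuum model is not what these counts test. This pair's own difference changes by 0.1 kcal/mol between the two settings, within the rule's 0.5 kcal/mol; in the gas phase as in the conductor-like model of toluene, the lower reaction energy belongs to the methyl member.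

How often such an estimate holds was counted on some computed cases of the class; for further cases it may hold less often.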